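`O=[C:3]1[CH2:6][C@H:9](c2ccc(C(F)(F)F)cc2)[O:8]1`

C6-C3 and C9-O8 are the two bonds that have to break in `O=[C:3]1[CH2:6][C@H:9](c2ccc(C(F)(F)F)cc2)[O:8]1>>O=[C:3]=[O:8].FC(F)(F)c1ccc([CH:9]=[CH2:6])cc1`, and no new bond joins a pair of atoms that starts apart. As drawn, from left to right, this step is a loss of carbon dioxide from a beta-lactone ([2+2] cycloreversion to an alkene).

The starting material is a four-membered ring of C3, C6, C9 and O8. C3 is the carbonyl carbon of the lactone: it carries the ring oxygen O8, a doubly bonded oxygen outside the ring, and the methylene carbon C6. C6 has two hydrogens and links C3 to C9. C9 has one hydrogen, the ring oxygen O8, and a benzene ring with a trifluoromethyl group at the para position. It is the one stereocentre of the molecule, and the drawing fixes its configuration.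

Breaking C6-C3 parts the carbonyl carbon from the methylene carbon, and breaking C9-O8 parts the ring oxygen from the benzylic carbon. C3 leaves with O8 and the outer oxygen as carbon dioxide, where O8-C3 rises to a double bond. On the other fragment, C6-C9 rises to a double bond. That pair of carbons makes up the vinyl group of the product alkene, with C9 on the benzene ring and C6 as the methylene end. C9 is no stereocentre in that product.

No structure was relaxed in a solvent model: each such model acts on the gas-phase geometries as they are; as its zero a barrier has the reactant at its lowest located minimum; all barriers rest on electronic energies from B3LYP-D3(BJ)/def2-SVP. The barrier of this step is 33.7 kcal/mol in the gas phase, 28.7 kcal/mol in a conductor-like polarizable continuum model of acetonitrile: the change of medium shifts the barrier by -5.0 kcal/mol. Taking the 172 counted steps of the class together, the shifts centre on a median of -4.1 kcal/mol, with eight of ten inside -6.8 kcal/mol to -0.6 kcal/mol; this step, itself counted, lies within that span. Should a further step of the class come up, the class's rule gives that step's barrier in the conductor-like model of acetonitrile as the one in the gas phase less 4.1 kcal/mol; the margin that goes with the estimate is 3.5 kcal/mol (so far does the span reach from its median); the margin is on the shift alone, not on how true the continuum model is; more than half of the median shift is margin here (3.5 kcal/mol of 4.1 kcal/mol): the direction carries to a further step, the size much less so. On the present step 33.7 kcal/mol less 4.1 kcal/mol comes out at 29.6 kcal/mol, beside 28.7 kcal/mol computed in the conductor-like model of acetonitrile, and that leaves 0.9 kcal/mol, inside the margin; without the 4.1 kcal/mol of the rule the gap is 5.0 kcal/mol. On the same geometries the more reliable ωB97M-V/def2-TZVP gives this step a gas-phase barrier of 40.7 kcal/mol.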